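`O=[c:8]1[o:2][c:5](-c2cccc(OC(F)(F)F)c2)[n:1][s:7]1`

Take the two bonds that have to break, C5-O2 and S7-C8, in this reaction: `O=[c:8]1[o:2][c:5](-c2cccc(OC(F)(F)F)c2)[n:1][s:7]1>>O=[C:8]=[O:2].FC(F)(F)Oc1cccc([C:5]#[N+:1][S-:7])c1`. The step drawn here, read from left to right, is a loss of carbon dioxide from a 1,3,4-oxathiazol-2-one to a nitrile sulfide.

Read the left side with me. It holds a ring of five atoms. Walk round it: C8 is bonded to O2, O2 to C5, C5 to N1, N1 to S7, and S7 back to C8. C8 also carries the carbonyl oxygen, which has no label. C5 carries a benzene ring, and that ring bears a trifluoromethoxy group in the meta position.

Now cut C5-O2 and S7-C8, and the ring comes apart into two fragments. C8, O2 and the carbonyl oxygen make up carbon dioxide, `O=[C:8]=[O:2]`. C5, N1 and S7 stay on the benzene ring as `FC(F)(F)Oc1cccc([C:5]#[N+:1][S-:7])c1`. You have no new bond to make between atoms that stand apart. In the drawing C8-O2 rises to a double bond. C5-N1 is a triple bond on the right, with a formal positive charge on N1 and a formal negative charge on S7. The benzene ring with its trifluoromethoxy group appears unchanged on the right.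

Two things stay open for you: where the transition state lies on the way, and how high it stands. A word on the energies you will meet: energies are given in electronic energy at B3LYP-D3(BJ)/def2-SVP in the gas phase, unless something else is named, and a barrier is counted from the minimum at the reactant end of the path. By bond order is meant the Wiberg bond order in the IAO basis.

Now watch C5-O2 and S7-C8 on the way. 2% into the stretch of the path in which the bonds change, the electronic energy at B3LYP-D3(BJ)/def2-SVP in the gas phase stands at 6.7 kcal/mol above the minimum at the reactant end of the path; C5-O2 is 1.45 Å long (bond order 0.96), S7-C8 is 1.85 Å long (0.97).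

Where does the transition state lie? The transition state comes at 49% of the stretch of the path in which the bonds change.

How high does the path stand there? The calculation gives a barrier in electronic energy above the minimum at the reactant end of the path at B3LYP-D3(BJ)/def2-SVP in the gas phase that comes to 34.9 kcal/mol. Right beside it stands a barrier in electronic energy above the minimum at the reactant end of the path at ωB97M-V/def2-TZVP//B3LYP-D3(BJ)/def2-SVP in the gas phase that comes to 42.8 kcal/mol.

How far have C5-O2 and S7-C8 come at the transition state? The two breaking bonds have made 62% of their change in bond order at the transition state, on average: by that measure (under 40% early, over 60% late) it is late; where it lies on the way, in per cent of the stretch, is another measure. The path has a single stage.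

Look again at C5-O2 and S7-C8. 50% into the stretch of the path in which the bonds change, the electronic energy at B3LYP-D3(BJ)/def2-SVP in the gas phase stands at 34.9 kcal/mol above the minimum at the reactant end of the path; C5-O2 is 2.05 Å long (bond order 0.26), S7-C8 is 2.23 Å long (0.49). At 50% of that stretch the path is not yet at its end: the energy there lies 25.8 kcal/mol above the minimum at the product end of the path. The step comes with a 9.1 kcal/mol reaction energy in electronic energy between the minima at the two ends of the path at B3LYP-D3(BJ)/def2-SVP in the gas phase. This step's reaction energy is better taken from ωB97M-V/def2-TZVP, which on the same geometries gives +18.2 kcal/mol.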